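The bonds that have to change in `CC(=O)O[C@H:9]1[C:2](=O)[C:6](C)=[C:5]1C>>CC(=O)O/[CH:9]=[C:5](/C)[C:6](C)=[C:2]=O` are C2-C9, which breaks, C2-C6 and C5-C9, each of which rises to a double bond, and C6-C5, which drops to a single bond. No pair of atoms that is unbonded in the reactant becomes bonded in the product, so the step makes no new connection and breaks exactly one. The reactant is a cyclobutenone, a four-membered carbon ring in which C2 carries the ketone oxygen, C6 and C5 each carry a methyl group and share the ring double bond, and C9 carries one hydrogen and the acetoxy group. C9 is the sole stereocentre as drawn, and it lies between the carbonyl carbon C2 and the alkene carbon C5. Cutting C2-C9 therefore removes the link between these two ring carbons, and the ring is gone. What remains is an open chain of the same carbons in the sequence C9, C5, C6, C2. At one end C9 is now an alkene carbon bearing hydrogen and the acetoxy group, and its stereocentre is gone. At the other end C2 keeps its oxygen and stands doubly bonded to both that oxygen and C6, which makes this end of the chain a ketene. Each of the two methyl groups stays on its carbon, and C5 and C6 remain bonded to each other. Counting the double bonds between carbons, the reactant has one and the product has two, with the carbon-oxygen double bond on C2 kept throughout. The acetate ester takes no part as drawn: its carbonyl and its oxygen link to C9 are the same on both sides. The product is drawn with one defined alkene geometry: across C5-C9 the acetoxy group stands trans to the methyl group on C5. Reactant and product are isomers, so this is a rearrangement of a single molecule with no partner.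

Each number in a solvent rests on single points at the gas-phase geometries, in electronic energy at B3LYP-D3(BJ)/def2-SVP, and is set against the gas phase; the barrier is counted from the minimum at the reactant end of the path; up to 0.5 kcal/mol counts as about the same. The calculation finds a barrier of 35.3 kcal/mol in the gas phase for this ring opening. In the conductor-like model acetonitrile raises the barrier by 0.8 kcal/mol and toluene raises it by 0.5 kcal/mol: the second counts as about the same as in the gas phase. In SMD acetonitrile raises the barrier by 1.4 kcal/mol and toluene raises it by 1.2 kcal/mol. For toluene SMD leaves the barrier 0.7 kcal/mol above the conductor-like model's, the larger of the two gaps between the models. By charge is meant the IAO charge. The labelled atoms are the ring carbons C9, C2, C6 and C5 as drawn in the reactant: at them C2-C9 breaks, C2-C6 and C5-C9 rise to double bonds, and C6-C5 drops to a single bond. Signs aside, the labelled atoms bear 0.15 e more charge at the transition state than at the reactant end of the path. Of every 100 steps computed alike whose labelled atoms bear over 0.10 e more charge, signs aside, at the transition state, acetonitrile in the conductor-like model lowers the barrier in 64, leaves it about the same in 20 and raises it in 16: this step is one of the 16 with the higher barrier; in SMD acetonitrile raises this step's barrier.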